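`C[C:6](C)([N:1]1N[C:3]1=O)[CH3:4]`

In step 1 C4-C3 forms and C4-C6 and C3-N1 break. What that leaves behind can be read from the two drawings. The reactant is `CC(C)(C)N1NC1=O`, with labels `C[C:6](C)([N:1]1N[C:3]1=[O:9])[CH3:4]`. It holds a three-membered ring made of two nitrogens and a carbonyl carbon. N1 is the ring nitrogen that bears the tert-butyl group. C3 is the carbonyl carbon, with O9 on it. C6 is the quaternary carbon of the tert-butyl group, and C4 is one of its three methyl carbons. The product is `CC(=O)NN=C(C)C`, with labels `C[C:6](C)=[N:1]N[C:3](=[O:9])[CH3:4]`. Nothing is added and nothing is split off: the two sides are isomers, one molecule each. In the product the methyl carbon C4 sits on C3, which keeps O9 and the unlabelled nitrogen as neighbours. With C3-N1 broken the small ring is open, and the molecule is acyclic. C6 bears two methyl groups in the product, and C6-N1 rises to a double bond. The unlabelled nitrogen is the only link between the carbonyl part and the part that holds N1 and C6.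

At the saddle point the reacting atoms C4, C6, N1 and C3 form a ring of four atoms. The methyl carbon stands between two carbons there. How far is C4 from each of them, and how long is the ring bond that opens? The optimised geometry has lengths of 2.23 Å for C4-C6 and 1.57 Å for C3-N1 and 2.03 Å for C4-C3 at the saddle point of step 1. On the meaning of the next numbers: the charges are IAO charges and the bond orders are of Wiberg's kind, in the IAO basis, at B3LYP-D3(BJ)/def2-SVP on the data set's geometries. By that measure the methyl carbon has a C4-C6 bond order of 0.36 at the saddle point of step 1 and a C4-C3 bond order of 0.43. The two bonds at N1 show a C3-N1 bond order of 0.63 and a C6-N1 bond order of 1.22.

How high does this saddle point lie? A barrier counts from the molecule before its step, optimised on its own; all energies are electronic energies, without zero-point or thermal corrections, at B3LYP-D3/TZVP in the gas phase. The RGD1 data set reports no path followed from any of these saddle points at a DFT level: it tied each to its reaction by a trained classifier; the energies, at B3LYP-D3/TZVP, are the set's; the bond orders and charges, at B3LYP-D3(BJ)/def2-SVP on its geometries, are ours. The data set lists step 1 in the opposite direction: there the side told here as the reactant is listed as the product, and the barrier told here is counted from the data set's own energies of the saddle point and of that side. The calculation gives a barrier of 76.8 kcal/mol for step 1. With it comes a reaction energy of -33.4 kcal/mol for step 1, and the way back meets a reverse barrier of 110.2 kcal/mol for step 1.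

Which of several like atoms carries a label into the next step is our convention, no finding; otherwise an atom keeps its label throughout.

In step 2 C3-N1 and C6-O9 form. The reactant here is the acyclic molecule just described, `[CH3:4][C:3](=[O:9])N[N:1]=[C:6](C)C`. In it C3 holds O9 by a double bond and C6 holds N1 by a double bond. The unlabelled nitrogen stands between C3 and N1. The product is `CC1(C)OC2(C)NN12`, with labels `C[C:6]1(C)[O:9][C:3]2([CH3:4])N[N:1]21`. It is a bicycle of a four-membered and a three-membered ring that share one bond. The atoms of the one ring are C6, O9, C3 and N1; those of the other are C3, N1 and the unlabelled nitrogen. C3-N1, newly formed, is the shared bond. C6-O9 closes the ring that has the oxygen in it. C3-O9 drops to a single bond, and C6-N1 drops to a single bond. In the product C3 has four single bonds: to its methyl carbon C4, to O9, to N1 and to the unlabelled nitrogen. C6 has its two methyl groups, O9 and N1 around it. Again the two sides are isomers.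

At the saddle point of the second step the reacting atoms C3, N1, C6 and O9 form a ring of four atoms. How far apart are the two pairs of atoms that are bonded in the product? The geometry shows lengths of 1.59 Å for C3-N1 and 2.07 Å for C6-O9 at the saddle point of step 2. The new bonds appear there with a C3-N1 bond order of 0.66 and a C6-O9 bond order of 0.35. For the carbon-oxygen and carbon-nitrogen bonds inside the ring of four one finds a C3-O9 bond order of 1.25 and a C6-N1 bond order of 1.26. For the height, the computed result is a barrier of 77.7 kcal/mol for step 2. This step has a reaction energy of 53.1 kcal/mol for step 2, and the way back from the bicycle meets a reverse barrier of 24.6 kcal/mol for step 2.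

From the first structure to the last, by the labels: C4-C3 and C6-O9 are there at the end and were not at the start; C4-C6 was there at the start and is not at the end; C3-N1 breaks and forms again on the way.

Two matters stay open, and they are put as questions. Does each saddle point truly belong to the two sides drawn for it? Are these two steps ever neighbours for a real molecule?

The numbers do not say that a molecule would take this road: the data set holds each step as an entry of its own, and the joining is ours: one entry's product is the next entry's reactant, and its energies in the two entries agree within 0.05 kcal/mol.

With that said, the two steps can be set on one scale. How the height of the second saddle point is made: the product of step 1 lies 33.4 kcal/mol below the starting molecule; step 2's barrier is 77.7 kcal/mol; so its saddle point lies 44.3 kcal/mol above the starting molecule. On the top of the profile: the highest point of this chain is the saddle point of step 1, 76.8 kcal/mol above the starting molecule. The largest rise from a point of this chain to a later saddle point is 77.7 kcal/mol, from the product of step 1 to the saddle point of step 2. This chain ends 19.7 kcal/mol above the starting molecule. On the two barriers side by side: step 2's barrier, 77.7 kcal/mol, is the largest, but step 1's, 76.8 kcal/mol, lies within 3.0 kcal/mol of it: no step of this chain is called the slowest.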